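Which bonds have to be made and broken in `Fc1ccc(/[CH:8]=[S+:3]/[O-:9])cc1.CS[CH:5]=[CH2:2]>>CS[C@H:5]1[O:9][S:3][C@@H:8](c2ccc(F)cc2)[CH2:2]1`? Two form, C8-C2 and O9-C5, and no bond breaks outright. C8-S3 drops to a single bond, and C2-C5 drops to a single bond. The step drawn here, read from left to right, is a 1,3-dipolar cycloaddition of a sulfine (a thiocarbonyl oxide) to an alkene.

Now take the two molecules one at a time. What does the sulfine carry? Its carbon, C8, bears one hydrogen and a para-fluorophenyl ring, and it is double-bonded to S3. S3 carries a formal positive charge and is bonded to O9, which carries a formal negative charge. The atoms C8, S3 and O9 form a chain, with S3 in the middle. And the other molecule? That is methyl vinyl sulfide, an alkene with two different ends. C2 is a bare methylene end with two hydrogens. C5 bears one hydrogen and the methylthio group, attached through its sulfur.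

Which end goes to which? Read the labels: C8 of the sulfine pairs with the methylene end C2, and O9 pairs with C5, the carbon that bears the methylthio group. At the saddle point the reacting atoms form a ring of five atoms, and the transition state is endo.

What do you have in the product? A new saturated ring of five atoms, with sulfur and oxygen next to each other in it. C5 now bears O9 beside its methylthio group, C8 bears its aryl ring and S3, and the formal charges are gone. Both C5 and C8 are stereocentres, drawn with a defined configuration.

Counted from the complex of the two partners: electronic energies, gas phase, geometries from B3LYP-D3(BJ)/def2-SVP throughout. The barriers here count from the complex to which the two molecules first bind: at B3LYP-D3(BJ)/def2-SVP it lies 12.0 kcal/mol below them, and from them the barrier would read -0.9 kcal/mol, a negative number. The depth of the complex is no sharp number here: in a double-zeta basis close partners borrow each other's basis functions, and that lowers both the complex and the transition state by a few kcal/mol against the separated molecules. 11.1 kcal/mol at B3LYP-D3(BJ)/def2-SVP, 16.5 kcal/mol at ωB97M-V/def2-TZVP: this step's barrier moves by +5.4 kcal/mol between the two. Its class, 450 steps computed alike, has a median of +8.0 kcal/mol for that change, with eight of ten from +7.0 kcal/mol to +8.9 kcal/mol: this step lies under the lower end of that span. A next step of this class computed alike: its barrier at B3LYP-D3(BJ)/def2-SVP plus the class's median, give or take 1.0 kcal/mol, is what to expect at ωB97M-V/def2-TZVP: it held in eight of ten or more of these steps. For this step the sum did not come within the allowance: 19.1 kcal/mol, 2.6 kcal/mol from its barrier at ωB97M-V/def2-TZVP; with nothing added the two barriers lie 5.4 kcal/mol apart; this step is itself among the 450 steps counted.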